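`C[CH2:5][O:1][N:2]=[CH2:9]`

Two bonds are at stake, C5-N2 to make and C5-O1 to break, in this reaction: `C[CH2:5][O:1][N:2]=[CH2:9]>>C[CH2:5][N+:2]([O-:1])=[CH2:9]`. This step is classed by the bonds that change in it: a carbon-nitrogen bond forms and a carbon-oxygen bond breaks; the other members are steps that start from one molecule, taken from two public data sets and computed anew, that share this pattern. The sorting looks at the changing bonds and at which of them share an atom, at nothing beyond in the molecule; the members hold up to 10 non-hydrogen atoms. The reactant is the O-ethyl oxime ether of formaldehyde, an open chain of five heavy atoms with no formal charge. At one end stands the methylene carbon C9, double-bonded to N2. N2 has a single bond to O1, and O1 carries the ethyl group through its methylene carbon C5. C5 is the reacting carbon: it bears a methyl group and two hydrogens, and its bond to O1 is its one bond to a heteroatom. N2 carries no carbon group of its own at the start, just C9 at one side and O1 at the other. O1 and N2 are directly bonded neighbours, and the ethyl group passes from the one to the other within the same molecule: C5-O1 breaks and C5-N2 forms. The product is the N-ethyl nitrone of formaldehyde. New in it is the C5-N2 bond; N2 now bears three groups and a formal positive charge, and O1, held by nitrogen alone, bears a formal negative charge. Both barriers count from the minimum at the reactant end of the path, at B3LYP-D3(BJ)/def2-SVP, with geometries and harmonic frequencies of that level, as an ideal gas at 298.15 K and 1 atm; in this class one molecule passes through the saddle point. To the electronic barrier are added the changes in zero-point energy and thermal enthalpy and the entropy term, which is minus the temperature times the change in entropy. A correction of -2.4 kcal/mol leads from this step's barrier of 74.2 kcal/mol in electronic energy to 71.8 kcal/mol in free energy. A lone molecule gives up neither its translation nor much of its rotation on the way up, so the entropy term stays small: -0.2 kcal/mol. Among 111 steps of this class the correction runs from -2.4 kcal/mol to -0.5 kcal/mol in four cases of five, with -1.6 kcal/mol as its median; the step told here lies at the lower end of that range. A margin of 1.1 kcal/mol around the electronic barrier less 1.6 kcal/mol took in at least four in five of these steps: keep it for a further step. What the median correction gives here, 72.6 kcal/mol, misses the computed 71.8 kcal/mol by 0.8 kcal/mol: inside the margin.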